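A: Both ends of this step carry the same atoms, the same bonds and the same drawing: `c1ccnn1-c1c([n:3](C2[CH2:1]CCCC2)[c:8]([c:10]([Cl:2])n1)-[c:7]1[c:5]([F:4])cc(c[c:6]1[F:9])F)=O`.

B: The moving part is C8-C7. C8 belongs to the pyrazinone ring and sits between C10 and N3, while C7 belongs to the phenyl ring and sits between C5 and C6. Another fluorine lies para to C7, and the pyrazinone ring also holds a carbonyl and a pyrazolyl group. The motion is the passage of two linked aromatic rings through a common plane.

A: Which atoms meet along the way?

B: Around C8-C7, C6 bears a fluorine, C5 bears a fluorine, C10 bears a chlorine and N3 bears a branched alkyl carbon. In the flat form C10 lines up with C5, and N3 with C6.

A: Where do the numbers come from?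

B: Geometries and energies were obtained with OrbMol v2, a neural network potential.

A: Before any number existed, the forecaster saw a fully ortho-substituted biaryl and reasoned that the rings would rest almost at right angles, with any conjugation across C8-C7 too weak to compete with the repulsion. The unequal neighbours and the shape of the cyclohexyl ring, the forecaster thought, might leave the twist a little short of a right angle. Passing through the plane looked like forcing both clashes at once: F4 past Cl2, a meeting of electron-rich halogens, and F9 past the cyclohexyl group on N3. The forecaster supposed that the cyclohexyl methine hydrogen could turn toward the passing fluorine and offer the smallest face, softening that contact while pushing the ring carbons toward the carbonyl side. Fluorine was small, the forecaster reasoned, which ought to put this barrier well below those of biaryls with large groups at every ortho position. Splaying angles at C8 and C7, bending rings and a stretching C8-C7 were expected to help further. Even so, the forecaster judged that the simultaneous passes would still cost a lot, with the cyclohexyl pass the dearer of the pair.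

B: Now the calculation. Barriers count from the starting form, in gas-phase electronic energy, except where stated. The passage costs a 34.1 kcal/mol barrier in electronic energy, alongside a barrier of 35.3 kcal/mol in free energy at 298 K, low modes after Grimme. The path was followed from one starting conformer.

A: And the forecaster's figure?

B: For the barrier in electronic energy the guess was 23.0 kcal/mol, 11.1 kcal/mol too low.

A: What does the geometry look like at the summit?

B: At the top of the barrier the angle between the two ring planes comes to 4°; it is about 85° in the starting form and about 80° in the final form. The torsion C10-C8-C7-C6 is -172° at the top of the barrier.

A: And the contacts?

B: At the top of the barrier, where C10 meets C5, Cl2···F4 is down to 2.64 Å. Where N3 passes C6, H1···F9 closes to 2.25 Å at the top of the barrier.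

A: What happens to the axis and the angle beside it?

B: C8-C7 is 1.48 Å at all three points. The angle N3-C8-C7 reads 118° at the top of the barrier, against 120° in the starting form and 120° in the final form.

A: How did the forecaster's resting twist fare?

B: For the twist at the start the forecast came to 84°, about 1° too narrow.

A: How do the two ends compare?

B: The end minus the start is 0.0 kcal/mol in electronic energy, too little to call one the lower. In free energy at 298 K, end minus start is 0.1 kcal/mol.

A: What was the source of these numbers trained on?

B: The potential approximates ωB97M-V/def2-TZVPD.

A: What about the other sense of rotation?

B: One ring is symmetric about the axis in the drawing, so a turn in the opposite sense brings equivalent atoms together; it was not computed.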